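`C[Si](C)(C)C[B@@H-:4](C)[N+:8](C)=[CH2:3]`

On B4 sit H4, a methyl group and a trimethylsilylmethyl group, and N8 is bonded to it; N8 also carries a methyl group and is double-bonded to C3, a methylene end: `C[Si](C)(C)C[B@@H-:4](C)[N+:8](C)=[CH2:3]>>C[Si](C)(C)C[B:4](C)[N:8](C)[CH3:3]`. Formal charges on the left are minus on B4 and plus on N8; the right-hand structure is drawn neutral. As drawn, from left to right, this step is a hydride shift from boron to carbon in the Lewis adduct of a borane and an imine. The step starts from the Lewis adduct of the borane and the imine, and the B-N bond stays; the saddle point and the path are computed here for that adduct alone, in the gas phase.

What has to change: H4-C3 forms, B4-H4 breaks, and C3-N8 drops to a single bond. On the right, B4 keeps its methyl group and its silicon-bearing group, and N8 now has two methyl groups, one of them built from C3. Open questions for my later self: how far apart are the three atoms B4, H4 and C3 at the saddle point? How far has each bond come there? What happens at N8? Where on the path does the saddle point lie? How high is it, and where does the step end?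

Distances next. For the moving H4, the optimised structures have B4-H4 measuring 1.23 Å at the reactant end of the path, then 1.93 Å for H4-C3 and 1.27 Å for B4-H4 at the transition state, then H4-C3 measuring 1.11 Å at the product end of the path.

Convention for everything on bonds and charges: the charges are IAO charges and the bond orders are of Wiberg's kind, in the IAO basis, at B3LYP-D3(BJ)/def2-SVP. How far has each bond come? H4-C3 has made 10% of its change in bond order at the transition state, and B4-H4 has made 18% of its change in bond order. On average the two forming and breaking bonds stand at 14% of their change in bond order, with a synchronicity of 0.71 at the transition state. And the bonds at N8? The saddle point has C3-N8 with a bond order of 1.55 at the transition state and B4-N8 with a bond order of 0.53.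

What charge does H4 carry across? The calculation has H4 with a charge of -0.06 e at the reactant end of the path and H4 with a charge of -0.01 e at the transition state. For the receiving end, the pair is C3 with a charge of -0.07 e at the reactant end of the path and C3 with a charge of 0.00 e at the transition state.

Placing it on the path: the transition state is early, and the path runs in one stage.

Now the energies. The setting, unless another is named: electronic energy, ωB97M-V/def2-TZVP//B3LYP-D3(BJ)/def2-SVP, the gas phase, with a barrier measured from the reactant at its lowest located minimum. The calculation gives a barrier that comes to 27.3 kcal/mol above the reactant at its lowest located minimum, in electronic energy at ωB97M-V/def2-TZVP//B3LYP-D3(BJ)/def2-SVP in the gas phase. What does a continuum around the adduct do? At B3LYP-D3(BJ)/def2-SVP, in electronic energy, the SMD (solvation model based on density) continuum model of acetonitrile in place of the gas phase raises the barrier, counted from the reactant at its lowest located minimum, by 3.9 kcal/mol. The step closes with a reaction energy that comes to -37.8 kcal/mol between the reactant and the product, each at its lowest located minimum, in electronic energy at ωB97M-V/def2-TZVP//B3LYP-D3(BJ)/def2-SVP in the gas phase.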